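How far along its path does the saddle point of this step lie, and where does that place the step among others of its class? At the reactant end of the path, before any bond has started to change, there is a single molecule, and the whole step reads `CS[C:1](=[S:9])[O:7][CH2:8][C@@H:3](C)C(C)C>>CS[C:1]([SH:9])=[O:7].CC(C)[C:3](C)=[CH2:8]`.

As drawn, from left to right, this step is a Chugaev elimination.

The reactant is a xanthate ester. Its central carbon, C1, carries three groups: the doubly bonded sulfur S9, the singly bonded oxygen O7 and a methylthio group. O7 links C1 to the methylene carbon C8. C8 has two hydrogens of its own, and its remaining bond goes to C3. C3 is a tertiary carbon: besides C8, it bears a methyl group, an isopropyl group and the single hydrogen H3. As drawn, C3 is a stereocentre. The atoms that react therefore run in a chain from S9 through C1, O7, C8 and C3 to H3, and the two ends of that chain are the atoms that become bonded.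

Reading the two sides against each other gives the changes. The new bond H3-S9 forms. H3-C3 breaks, and C8-O7 breaks as well. So H3 passes from carbon to sulfur, and the ester oxygen parts from its alkyl chain. The remaining three bonds change order: C3-C8 rises to a double bond, O7-C1 rises to a double bond, and C1-S9 drops to a single bond. At the saddle point, the reacting atoms form a ring of six atoms.

Two molecules stand at the product end. One is an alkene with a methylene end at C8; its other alkene carbon, C3, bears the methyl and isopropyl groups and is no longer a stereocentre. The other is a small carbonyl compound: C1 now carries the doubly bonded oxygen O7, the thiol sulfur S9 with the former H3 on it, and the same methylthio group, which is attached to C1 on both sides of the reaction.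

Counted from the minimum at the reactant end of the path, the energies are electronic, at B3LYP-D3(BJ)/def2-SVP in the gas phase; how far a bond has come is measured by the share made of its change in Wiberg bond order from end to end of the path. The barrier comes to 37.8 kcal/mol, the reaction energy to +4.5 kcal/mol. The saddle point in numbers: H3-S9 1.83 Å (bond order 0.30), H3-C3 1.23 Å (bond order 0.58) and C8-O7 2.06 Å (bond order 0.33). 44%: so far, on the mean, the three forming and breaking bonds have come at the saddle point; over 61 steps of the class, computed alike, the median is 45%, and the middle eight tenths run from 40% to 51%: this step lies inside that span. Halved at the median of their reaction energies, +3.3 kcal/mol, these steps show a median of 42% at the saddle points of the half with the lower reaction energies and of 48% in the other half: in this class the bonds have come less far at the saddle points of the steps with the lower reaction energies; this step is of the half with the higher reaction energies. Beside two other classes computed alike, from the most downhill on, each with its median reaction energy and the median of how far the bonds have come at its saddle points: a gas-phase shift of a hydrogen from oxygen to silicon within the Lewis adduct of a silylene with a single water or alcohol molecule, the second half of the insertion into the O-H bond, 39 steps: -55.9 kcal/mol, 60%; a ring closure of an alpha-diazoimine to a 1,2,3-triazole, 69 steps: -21.5 kcal/mol, 20%; this step's class, 61 steps: +3.3 kcal/mol, 45%. On a next step of this step's class allow for 6 points to either side of the class's median: eight of ten or more of its steps lie within that; less far the lower that next step's reaction energy.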